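`C[CH:2]([OH:3])[N:4](O)[C:7](=O)O`

How far does the barrier of this step differ from one level of theory to another?

Let us begin with the structures and leave the energies aside for a moment. C2 carries a methyl group, a hydroxyl group whose oxygen is O3, and the nitrogen N4. N4 carries a hydroxyl group of its own and also C7, and C7 bears a carbonyl oxygen and a further hydroxyl group. So O3 stands on one end of the C2-N4 bond and the carboxyl carbon C7 stands on the other. Here is the reaction as drawn: `C[CH:2]([OH:3])[N:4](O)[C:7](=O)O>>C/[CH:2]=[N:4]/O.O=[C:7](O)[OH:3]`.

Now read it atom by atom. O3 ends up on C7, so the C7-O3 bond forms. The N4-C7 bond breaks, the C2-O3 bond breaks, and C2-N4 rises to a double bond. At the saddle point the reacting atoms form a ring of four atoms.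

The saddle point and the minima on both sides were optimised at B3LYP-D3(BJ)/def2-SVP. Every other level here is a single point on those geometries. That leaves three questions for us. How high is the barrier at the geometry's own level? What does each single point give? How far does each one stand from the geometry's own level?

What follows is electronic energy at B3LYP-D3(BJ)/def2-SVP in the gas phase wherever nothing else is named, with each barrier counted from the minimum at the reactant end of the path. On that footing, the step has a barrier of 56.6 kcal/mol in electronic energy above the minimum at the reactant end of the path at B3LYP-D3(BJ)/def2-SVP in the gas phase. The first single point, with the dispersion term left off, gives a barrier of 56.9 kcal/mol in electronic energy above the minimum at the reactant end of the path at B3LYP/def2-SVP//B3LYP-D3(BJ)/def2-SVP in the gas phase. A new functional and a new basis set come next, and that single point yields a barrier of 60.5 kcal/mol in electronic energy above the minimum at the reactant end of the path at M06-2X/def2-TZVP//B3LYP-D3(BJ)/def2-SVP in the gas phase. The remaining single point comes to a barrier of 56.8 kcal/mol in electronic energy above the minimum at the reactant end of the path at ωB97M-V/def2-TZVP//B3LYP-D3(BJ)/def2-SVP in the gas phase.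

Now the energy between the two ends of the path, in the same order. The geometry's own level has a -14.9 kcal/mol reaction energy in electronic energy between the minima at the two ends of the path at B3LYP-D3(BJ)/def2-SVP in the gas phase. The first single point has a -16.8 kcal/mol reaction energy in electronic energy between the minima at the two ends of the path at B3LYP/def2-SVP//B3LYP-D3(BJ)/def2-SVP in the gas phase. Next stands a -9.7 kcal/mol reaction energy in electronic energy between the minima at the two ends of the path at M06-2X/def2-TZVP//B3LYP-D3(BJ)/def2-SVP in the gas phase. The remaining single point has a -10.6 kcal/mol reaction energy in electronic energy between the minima at the two ends of the path at ωB97M-V/def2-TZVP//B3LYP-D3(BJ)/def2-SVP in the gas phase.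

That brings us back to your question, the distance of each barrier from the geometry's own level. Take the dispersion term on its own: at B3LYP-D3(BJ)/def2-SVP, in electronic energy, the D3(BJ) dispersion term moves the barrier, counted from the minimum at the reactant end of the path, by 0.3 kcal/mol, which counts as about the same. Next in the order, set against B3LYP-D3(BJ)/def2-SVP, M06-2X/def2-TZVP//B3LYP-D3(BJ)/def2-SVP raises the barrier, counted from the minimum at the reactant end of the path, by 3.8 kcal/mol, both in electronic energy in the gas phase. And for the remaining level, set against B3LYP-D3(BJ)/def2-SVP, ωB97M-V/def2-TZVP//B3LYP-D3(BJ)/def2-SVP moves the barrier, counted from the minimum at the reactant end of the path, by 0.2 kcal/mol, which counts as about the same, both in electronic energy in the gas phase.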